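How high is the barrier for this palladium step? Here it is: `[Pd:5]([C@H:1](C(OC)=O)[CH2:6]c1cnc(Nc2nc3CCC[C@H](c3s2)OCC)cc1)(<-[C:3]1N(CCN1c1c(cc(C)cc1C)C)c1c(C)cc(cc1C)C)[Br:4]>>[PdH:5]<-1(<-[C:3]2N(CCN2c2c(cc(cc2C)C)C)c2c(cc(C)cc2C)C)(<-[CH:1](=[CH:6]1c1cnc(cc1)Nc1nc2c(s1)[C@@H](CCC2)OCC)C(OC)=O)[Br:4]`. Read the start from the metal outward. Pd5 holds C1 as an alkyl; C1 carries a methyl ester and is bonded to C6, and C6 carries a pyridine ring. That ring leads through an amine link to a thiazole fused to a saturated carbon ring with an ethoxy group. Keep the ester and the pyridine ring in view, as they return at the end. The ligands on Pd5 at the start include a dimesityl imidazolidinylidene carbene and bromide. The drawing omits it, but at the start H6 and C6 are already held by Pd5, an agostic contact. What happens here is the loss of a beta hydrogen from a palladium alkyl to the metal. As drawn, Pd5-H6 forms, and C6-H6 breaks; C6 joins Pd5 as part of the bound alkene. OrbMol v2 (a neural network potential) gave both energies and geometries.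

A blind forecast came first; it saw the kind of step, the drawing and a short note on the start, and no number. It reasoned that the start was already far along the path, with C1 held as a sigma alkyl and C6-H6 leaning into the open site, so no ligand had to leave and the barrier had to be small. The strongly donating carbene opposite C1 was taken to loosen the hold on that carbon, and its mesityl groups to favour a compact geometry. Bromide opposite the agostic site looked like a comfortable partner for the new hydride, a weak donor that kept the hydride bond strong. The ester and the pyridine ring were both credited with helping the alkene, yet a sigma bond traded for a weaker side-on hold, with the alkene opposite the carbene, led the forecaster to call the step slightly uphill. At the saddle point it pictured the hydrogen as largely transferred already, with H6 near its final distance to Pd5 and C6-H6 well stretched.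

Now the calculation, and I start with the hydrogen, the atom that travels between C6 and the metal. At the start C6-H6 is 1.24 Å, at the transition state 1.65 Å. The guess for C6-H6 in the transition structure, 1.47 Å, came out 0.18 Å too short. At the saddle point Pd5-H6 is 1.56 Å, at the end 1.53 Å. The forecast of 1.61 Å for Pd5-H6 at the saddle point lay 0.05 Å too long. Next come the carbons of the chain. Pd5-C6 is 2.27 Å at the start and 2.24 Å at the saddle point. At the transition state Pd5-C1 reads 2.13 Å; it is 2.05 Å at the start and 2.26 Å at the end. C1-C6 is 1.41 Å at the transition state, against 1.48 Å at the start and 1.37 Å at the end. The remaining ligands get their turn as well. At the start Pd5-C3 is 2.06 Å, at the saddle point 2.03 Å, at the end 1.99 Å. Pd5-Br4 is 2.50 Å at the saddle, against 2.44 Å at the start and 2.55 Å at the end. Then the shape of the final form. At the end the two groups on the bound alkene stand on one side of the double bond. On Pd5, C1 lies opposite C3 at the start and the former H6 opposite Br4 at the end; rearranged forms were left out. OrbMol v2 imitates ωB97M-V/def2-TZVPD; a small network taught at this level on similar steps corrected its electronic energies.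

Now for the energies, the numbers I came for. The zero is the starting minimum, with gas-phase electronic energy. This step has a barrier that comes to 1.2 kcal/mol. One initial conformer lies behind the barrier. On the barrier the forecaster named 5.0 kcal/mol, which is 3.8 kcal/mol too high. The step ends 3.4 kcal/mol below its start. The guess for end minus start, 3.0 kcal/mol, was 6.4 kcal/mol too high. Cautions for my notes before I quote that barrier anywhere. In one direction, forward or back, the barrier is near the error of the method. The electronic energies hold no zero-point energy, while a hydrogen moves in this step.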